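The groups at the reacting atoms can be read off the reaction as drawn: `[CH3:1][OH:8].CC(C)(c1cccc(F)c1)[CH:7]=[O:2]>>[CH2:1]=[O:8].CC(C)(c1cccc(F)c1)[CH2:7][OH:2]`. On the left stand methanol, `CO`, and an aldehyde, `CC(C)(C=O)c1cccc(F)c1`; on the right stand formaldehyde, `C=O`, and a primary alcohol, `CC(C)(CO)c1cccc(F)c1`.

The step drawn here, read from left to right, is an uncatalysed transfer of two hydrogens from an alcohol to a carbonyl group.

In methanol, the carbon C1 bears three hydrogens, H1 among them, and the oxygen O8. That oxygen carries H8 as its only hydrogen. The aldehyde offers a different set of neighbours. Its carbon C7 bears one hydrogen of its own, a double bond to O2, and a quaternary carbon. This neighbouring carbon holds two methyl groups and a phenyl ring, and the ring has a fluorine meta to the point of attachment. The oxygen O2 is bonded to C7 alone and carries no hydrogen as drawn.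

Comparing the two sides gives the changes in the bonds. H1 passes from carbon to carbon: H1-C1 breaks and H1-C7 forms. H8 passes from oxygen to oxygen: O8-H8 breaks and H8-O2 forms. Two bonds therefore form and two break, and all four are bonds to hydrogen. The two hydrogens start on the neighbouring atoms C1 and O8 and end on the neighbouring atoms C7 and O2.

The two heavy-atom bonds between those pairs stay in place and change their order. C1-O8 rises to a double bond, and C7-O2 drops to a single bond. The bond from C7 to the quaternary carbon is drawn alike on both sides, and the two methyl groups, the phenyl ring and its fluorine appear unchanged in the product.

On the right, C1 keeps its two remaining hydrogens and O8 has none. C7 now bears two hydrogens, its original one and the former H1, and O2 has become a hydroxyl oxygen carrying the former H8. The quaternary carbon stands next to this new alcohol carbon, as it stood next to the aldehyde carbon on the left.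

A bond's progress is the share made of its change in Wiberg bond order from end to end of the path; the energies, electronic, in the gas phase, at B3LYP-D3(BJ)/def2-SVP, count from the complex of the two partners. 31.9 kcal/mol is the barrier, +8.1 kcal/mol the reaction energy. The saddle point in numbers: H1-C7 1.34 Å (bond order 0.47), H8-O2 1.17 Å (bond order 0.45), H1-C1 1.35 Å (bond order 0.47) and O8-H8 1.21 Å (bond order 0.42). On the mean the four forming and breaking bonds have come 52% of their way at the saddle point; the 40 steps of its class computed alike show a median of 51%, eight of ten between 47% and 54%: this step lies inside that span. Of these steps the half with a reaction energy of +5.8 kcal/mol or under has its saddle points at a median of 50%, the other half at 53%: in this class the bonds have come less far at the saddle points of the less uphill steps; this step is of the more uphill half. Its class beside two others computed alike, in the order of their median reaction energies; each gives that median and the median of how far the bonds have come at the saddle points: a 1,3-dipolar cycloaddition of a nitrile oxide to an alkyne, 120 steps: -76.2 kcal/mol, 18%; a 4 pi electrocyclic ring closure of a pentadienyl cation, 55 steps: -19.9 kcal/mol, 29%; this step's class, 40 steps: +5.8 kcal/mol, 51%. A next step of this step's class has 4 points to allow for around the class's median: eight of ten or more of its steps keep within that; less far the less uphill that next step is.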